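`C=CC[N+:7](=[CH2:8])[O-:3].O=C1OC[CH:2]=[CH:5]1`

Every member of this series starts from the same lactone, `O=C1[CH:5]=[CH:2]CO1`, and from a nitrone whose two ends are C8, a methylene carbon, and O3, the oxygen with the formal negative charge. N7 stands between them and bears the formal positive charge. The group that varies sits on N7 and touches neither of the two atoms of the nitrone that take up a new bond. On the lactone, C5 is bonded to the ring carbonyl carbon, and C2 is bonded to the ring methylene next to the ring oxygen. In each member C8-C2 forms and O3-C5 forms in the same step, and the reacting atoms make a ring of five atoms at the transition state. The allyl member shows the whole change: `C=CC[N+:7](=[CH2:8])[O-:3].O=C1OC[CH:2]=[CH:5]1>>C=CC[N:7]1[CH2:8][C@H:2]2COC(=O)[C@H:5]2[O:3]1`.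

Four groups stand on N7: allyl in `C=CC[N+:7](=[CH2:8])[O-:3]`, ethyl in `[CH2:8]=[N+:7]([O-:3])CC`, (methoxycarbonyl)methyl in `[CH2:8]=[N+:7]([O-:3])CC(=O)OC` and cyclopropyl in `[CH2:8]=[N+:7]([O-:3])C1CC1`. In the allyl, ethyl and (methoxycarbonyl)methyl members the carbon on N7 is a methylene, and it carries a vinyl group, a methyl group and an ester group respectively. In the cyclopropyl member that carbon belongs to a three-membered ring and is bonded to two further carbons.

From the structures alone, the forecaster reasoned that the nitrone would supply the filled orbital to the lactone and that the barrier would fall as the nitrogen became richer in electrons. The forecaster judged that the ethyl group would act as a plain saturated donor and would give the lowest barrier. The forecaster expected the cyclopropyl group to come second, since its branching at the nitrogen would take up more room despite its donation. The allyl group should withdraw slightly and come third. The forecaster expected the highest barrier for the (methoxycarbonyl)methyl group, whose ester would pull electron density out of the nitrone.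

Energies enter here, and barriers are counted from the separated molecules; unless something else is named they are given in electronic energy, in the gas phase, at ωB97M-V/def2-TZVP//B3LYP-D3(BJ)/def2-SVP. Each member's transition state is the exo one; the endo paths are not compared here. The blind forecast that the barriers would rise in the order the ethyl member, the cyclopropyl member, the allyl member and the (methoxycarbonyl)methyl member does not hold: in rising order of the barrier in electronic energy above the separated molecules at ωB97M-V/def2-TZVP//B3LYP-D3(BJ)/def2-SVP in the gas phase: the (methoxycarbonyl)methyl member, 11.5 kcal/mol; the allyl member, 13.3 kcal/mol, and the ethyl member, 13.7 kcal/mol, and the cyclopropyl member, 13.8 kcal/mol, about the same. Across the four members the calculation finds a range of 2.3 kcal/mol between the lowest and the highest value of the barrier in electronic energy above the separated molecules at ωB97M-V/def2-TZVP//B3LYP-D3(BJ)/def2-SVP in the gas phase in the series. The companion figure is a range of 3.4 kcal/mol between the lowest and the highest value of the barrier in electronic energy above the separated molecules at B3LYP-D3(BJ)/def2-SVP in the gas phase in the series.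

Which other quantity changes from member to member? Over the whole step, in rising order of the reaction energy in electronic energy between the separate, relaxed molecules of the two sides at ωB97M-V/def2-TZVP//B3LYP-D3(BJ)/def2-SVP in the gas phase: the allyl member, -30.9 kcal/mol, and the (methoxycarbonyl)methyl member, -30.6 kcal/mol, and the cyclopropyl member, -30.3 kcal/mol, and the ethyl member, -30.1 kcal/mol, about the same.

For the transition states, charges are IAO charges and bond orders are Wiberg bond orders in the IAO basis, at B3LYP-D3(BJ)/def2-SVP. On average the two forming bonds stand at 40% of their change in bond order at the transition state of the allyl member, and on average the two forming bonds stand at 40% of their change in bond order at the transition state of the ethyl member. On average the two forming bonds stand at 40% of their change in bond order at the transition state of the (methoxycarbonyl)methyl member, and on average the two forming bonds stand at 41% of their change in bond order at the transition state of the cyclopropyl member. On the position along the path, the transition state of the ethyl member is early, and the transition state of the (methoxycarbonyl)methyl member is early. For the remaining pair, the transition state of the allyl member is central, and the transition state of the cyclopropyl member is central.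

The oxygen end offers a distance to compare, and in rising order of the length of O3-C5 at the transition state: the allyl member, 2.15 Å, and the ethyl member, 2.16 Å, and the (methoxycarbonyl)methyl member, 2.17 Å, about the same; the cyclopropyl member, 2.21 Å. How evenly do the two new bonds change? In rising order of the synchronicity at the transition state: the cyclopropyl member, 0.78; the allyl member, 0.84, and the ethyl member, 0.84, and the (methoxycarbonyl)methyl member, 0.85, about the same. The cyclopropyl member has one fact of its own: at the transition state of the cyclopropyl member, C8-C2 is further along than O3-C5.

Charges at the oxygen end complete the comparison. O3 carries a charge of -0.39 e on O3 at the transition state of the allyl member and a charge of -0.40 e on O3 at the transition state of the ethyl member. The same atom carries a charge of -0.40 e on O3 at the transition state of the (methoxycarbonyl)methyl member and a charge of -0.41 e on O3 at the transition state of the cyclopropyl member.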